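The forecaster had the drawn structures, the list of bonds that change, and the level and medium of the calculation; it had no energy, no geometry and no bond order. What can be read off the drawings is this: partner A is `[CH2:6]=[N+:2](C)[N-:9]C(=O)OC`, which bears N2, C6 and N9, and partner B is `[CH:7]#[C:3]Br`, which bears C3 and C7. The whole step is `COC(=O)[N-:9][N+:2](C)=[CH2:6].Br[C:3]#[CH:7]>>COC(=O)[N:9]1[N:2](C)[CH2:6][CH:7]=[C:3]1Br`. In partner A a methylene carbon, C6, is double-bonded to a positively charged nitrogen, N2, which carries a methyl group and is joined to a negatively charged nitrogen, N9; N9 in turn bears a methyl ester group through its carbonyl carbon. Partner B is an alkyne with bromine on C3 and a hydrogen on C7. In the product `COC(=O)[N:9]1[C:3](Br)=[CH:7][CH2:6][N:2]1C` the new bonds C6-C7 and N9-C3 form. C6-N2 drops to a single bond and C7-C3 drops to a double bond. The product ring has five members.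

The forecaster reasoned that the ester group pulls electron density away from N9, and so mistook C6 for the nucleophilic end of partner A, which in an azomethine imine like this one is the end nitrogen, N9. It thought that bromine on C3 makes C7 the more electrophilic and more open carbon of the alkyne. The forecaster concluded that C6 and C7 are the best pairing, and it expected that bond to be shorter at the saddle point than the one from N9 to C3. The nitrogen-carbon contact was expected to stay longer because the forecaster, following its mistake about the nucleophilic end, judged N9 a weaker donor and because bromine stands next to C3. On the energy, the forecaster reasoned that partner A belongs to a reactive family but is tempered by its ester group. It thought that partner B is only mildly activated, and that counting from the complex should add something to the climb. Because the ring closure should release a lot of energy, the forecaster expected low bond orders at the saddle point and a transition state on the early side.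

Now the calculation, starting with geometry. The optimised saddle point has C6-C7 at 2.23 Å at the transition state. On this carbon-carbon distance, the forecast of 2.15 Å for C6-C7 was 0.08 Å too short, which counts as a hit. The other contact comes out as N9-C3 at 2.47 Å. The forecast of 2.40 Å for N9-C3 was 0.07 Å too short, which counts as a hit. For scale, the finished ring has C6-C7 at 1.51 Å at the product end of the path and N9-C3 at 1.41 Å.

Next the question of how high the step is. A word on conventions: unless something else is named, an energy here is an electronic energy at ωB97M-V/def2-TZVP on geometries from B3LYP-D3(BJ)/def2-SVP in the gas phase, and a barrier is counted from the complex of the two partners. The climb is found to be a barrier of 13.8 kcal/mol in electronic energy above the complex of the two partners at ωB97M-V/def2-TZVP//B3LYP-D3(BJ)/def2-SVP in the gas phase. For the height, then, the blind forecast of 19.0 kcal/mol for the barrier in electronic energy above the complex of the two partners at ωB97M-V/def2-TZVP//B3LYP-D3(BJ)/def2-SVP in the gas phase was 5.2 kcal/mol too high. The ring closure itself comes with a reaction energy of -59.1 kcal/mol in electronic energy between the minima at the two ends of the path at ωB97M-V/def2-TZVP//B3LYP-D3(BJ)/def2-SVP in the gas phase.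

What remains is where on the way from reactants to product the saddle point stands. Here by bond order is meant the Wiberg bond order in the IAO basis, by charge the IAO charge, at B3LYP-D3(BJ)/def2-SVP. In these terms C6-C7 has made 30% of its change in bond order at the transition state, and N9-C3 has made 17% of its change in bond order. On average the two forming bonds stand at 24% of their change in bond order. As to the position of the saddle point, the blind forecast that the transition state would be early holds: this is an early transition state.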